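`CO/[CH:8]=[CH:4]/[CH:9]=[CH2:7].C[C:5](C=O)=[CH2:3]`

The ring to watch has six reacting atoms at the saddle point, C8, C4, C9, C7, C5 and C3, and it belongs to this step: `CO/[CH:8]=[CH:4]/[CH:9]=[CH2:7].C[C:5](C=O)=[CH2:3]>>CO[C@H:8]1[CH:4]=[CH:9][CH2:7][C@:5](C)(C=O)[CH2:3]1`. The step drawn here, read from left to right, is a Diels-Alder reaction.

Take the chain of four carbons. In `[CH2:7]=[CH:9]/[CH:4]=[CH:8]/OC` the methoxy group stands on C8, the carbons run C8, C4, C9, C7, and the double bonds are C4-C8 and C7-C9. In `[CH2:3]=[C:5](C)C=O` C5 carries a methyl group and a formyl group and is double-bonded to the methylene end C3. Now read the product, `CO[C@H:8]1[CH:4]=[CH:9][CH2:7][C@:5](C)(C=O)[CH2:3]1`. Two bonds form, C7-C5 and C8-C3, and they close a six-membered ring. C5 ends up with four carbon neighbours, and C8 keeps its methoxy group. C4-C8 drops to a single bond, C7-C9 drops to a single bond, and C5-C3 drops to a single bond. C9-C4 rises to a double bond, the one carbon-carbon double bond left in the ring.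

The saddle point is exo, with the formyl group as the reference group, and s-cis at the carbonyl group on C5. The saddle point and the minima on both sides were optimised at B3LYP-D3(BJ)/def2-SVP. Every other level in these notes is a single point on those structures.

Open questions: how high is the barrier at the level of the geometry, and what is the reaction energy? And how far apart do the numbers come out at the other levels, with the structures left as they are?

Here the level is B3LYP-D3(BJ)/def2-SVP in the gas phase, energies are told in electronic energy and a barrier is measured from the separated molecules, save where something else is named. For the climb to the saddle point, the calculation gives a 15.1 kcal/mol barrier in electronic energy above the separated molecules at B3LYP-D3(BJ)/def2-SVP in the gas phase. The complete step comes with a reaction energy that comes to -34.6 kcal/mol in electronic energy between the separate, relaxed molecules of the two sides at B3LYP-D3(BJ)/def2-SVP in the gas phase.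

Now the other levels, one functional after another, and one basis set after another where a functional appears twice. The first swap of functional brings a 13.2 kcal/mol barrier in electronic energy above the separated molecules at PBE0-D3(BJ)/def2-SVP//B3LYP-D3(BJ)/def2-SVP in the gas phase. The complete step then carries a reaction energy that comes to -44.0 kcal/mol in electronic energy between the separate, relaxed molecules of the two sides at PBE0-D3(BJ)/def2-SVP//B3LYP-D3(BJ)/def2-SVP in the gas phase. Written as a shift, in electronic energy in the gas phase, the change from B3LYP-D3(BJ)/def2-SVP to PBE0-D3(BJ)/def2-SVP//B3LYP-D3(BJ)/def2-SVP lowers the barrier, counted from the separated molecules, by 1.9 kcal/mol.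

The second swap of functional brings a 19.1 kcal/mol barrier in electronic energy above the separated molecules at ωB97X-D/def2-SVP//B3LYP-D3(BJ)/def2-SVP in the gas phase. For the complete step there is a reaction energy that comes to -42.6 kcal/mol in electronic energy between the separate, relaxed molecules of the two sides at ωB97X-D/def2-SVP//B3LYP-D3(BJ)/def2-SVP in the gas phase. As a shift, in electronic energy in the gas phase, the change from B3LYP-D3(BJ)/def2-SVP to ωB97X-D/def2-SVP//B3LYP-D3(BJ)/def2-SVP raises the barrier, counted from the separated molecules, by 4.0 kcal/mol.

Keeping that functional and changing the basis set brings a 20.9 kcal/mol barrier in electronic energy above the separated molecules at ωB97X-D/6-311+G(d,p)//B3LYP-D3(BJ)/def2-SVP in the gas phase. The complete step comes with a reaction energy that comes to -38.6 kcal/mol in electronic energy between the separate, relaxed molecules of the two sides at ωB97X-D/6-311+G(d,p)//B3LYP-D3(BJ)/def2-SVP in the gas phase. As a shift, in electronic energy in the gas phase, the change from B3LYP-D3(BJ)/def2-SVP to ωB97X-D/6-311+G(d,p)//B3LYP-D3(BJ)/def2-SVP raises the barrier, counted from the separated molecules, by 5.8 kcal/mol.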